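I begin with the drawing: `CC/[C:1](C)=[S+:6]/[O-:5].FC(F)(F)[C:7]#[CH:9]>>CC[C@:1]1(C)[S:6][O:5][CH:9]=[C:7]1C(F)(F)F`. On the left, C1 carries an ethyl group and a methyl group and is double-bonded to S6. S6 in turn carries O5. The drawing puts a formal plus charge on S6 and a formal minus charge on O5. The other molecule is small. C7 carries the trifluoromethyl group, C9 carries one hydrogen, and a triple bond joins C7 to C9.

The step drawn here, read from left to right, is a 1,3-dipolar cycloaddition of a sulfine (a thiocarbonyl oxide) to an alkyne.

Now I read off what has to change. On the right, C1 is joined to C7 and O5 is joined to C9, so two bonds form: C1-C7 and O5-C9. The product as drawn holds a five-membered ring. I walk around it: C1 to S6, S6 to O5, O5 to C9, C9 to C7, C7 back to C1. C1-S6 drops to a single bond. C7-C9 drops to a double bond. The formal charges are gone from the drawing. The ethyl and methyl groups stay on C1, the trifluoromethyl group stays on C7, and C9 keeps its hydrogen.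

That leaves open questions. Where on the path does the transition state lie? How high is it? In how many stages does the path run? Where is each new bond half changed?

I need two yardsticks for this. For the bonds, by bond order is meant the Wiberg bond order in the IAO basis. For the energies, barriers are counted from the complex of the two partners; unless something else is named they are given in electronic energy, in the gas phase, at B3LYP-D3(BJ)/def2-SVP.

I look at the two gaps that must close, C1 to C7 and O5 to C9. In the calculation, at 1% of the stretch of the path in which the bonds change the electronic energy at B3LYP-D3(BJ)/def2-SVP in the gas phase is 8.7 kcal/mol above the complex of the two partners, with C1-C7 at 2.79 Å (bond order 0.04), O5-C9 at 2.41 Å (0.09).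

Next I go to the top of the climb. Where does it lie? The transition state lies at 37% of the stretch of the path in which the bonds change. Judged by how far the bond changes have come, the transition state is early.

How high is it? The climb comes out as a 17.3 kcal/mol barrier in electronic energy above the complex of the two partners at B3LYP-D3(BJ)/def2-SVP in the gas phase. Beside it stands a 24.4 kcal/mol barrier in electronic energy above the complex of the two partners at ωB97M-V/def2-TZVP//B3LYP-D3(BJ)/def2-SVP in the gas phase.

I look at the same two gaps at the top. At 37% of the stretch of the path in which the bonds change the electronic energy at B3LYP-D3(BJ)/def2-SVP in the gas phase is 17.3 kcal/mol above the complex of the two partners, with C1-C7 at 2.41 Å (bond order 0.25), O5-C9 at 1.98 Å (0.38).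

How many stages are there? The path runs in one stage.

And where is each new bond half changed? C1-C7 is half changed at 54% of the stretch of the path in which the bonds change. O5-C9 is half changed at 49% of that stretch.

Then I go to the close of the stretch, with the same two distances in view. Here the calculation has it that at 100% of the stretch of the path in which the bonds change the electronic energy at B3LYP-D3(BJ)/def2-SVP in the gas phase is 40.0 kcal/mol below the complex of the two partners, with C1-C7 at 1.65 Å (bond order 0.92), O5-C9 at 1.37 Å (1.08).

The point at 100% of that stretch is not the path's end: its energy stands 19.7 kcal/mol above the minimum at the product end of the path.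

The calculation gives a reaction energy in electronic energy between the minima at the two ends of the path at B3LYP-D3(BJ)/def2-SVP in the gas phase that comes to -59.7 kcal/mol. The def2-SVP basis is too small for the bonds of oxidised sulfur. B3LYP-D3(BJ)/def2-SVP puts this step's reaction energy too low: on the same geometries ωB97M-V/def2-TZVP gives -50.8 kcal/mol.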